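Start with the groups that sit on the ring of this lactone, as drawn: `O=[C:7]1[CH2:8][C@@H:3](C2CC2)[O:1]1>>O=[C:7]=[CH2:8].C1CC1[CH:3]=[O:1]`. As drawn, from left to right, this step is a [2+2] cycloreversion of a beta-lactone to a ketene and a carbonyl compound.

What do you find at each labelled atom? C3 carries one hydrogen and a cyclopropyl group, and it is the one stereocentre of the molecule. C8 is a methylene carbon with two hydrogens. C7 is the carbonyl carbon of the lactone, and its carbonyl oxygen, which bears no label, stands outside the ring. O1 is the ring oxygen, singly bonded to C7 on one side and to C3 on the other.

How is the ring built? Four atoms make it up: O1, C7, C8 and C3, and C3 closes back onto O1. The cyclopropyl group is a ring of three carbons attached to C3, and none of its bonds stands among those that change.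

Which bonds break? There are two, C8-C3 and O1-C7, and they lie opposite each other in the ring. Breaking both leaves two separate molecules, each built from one side of the ring.

What is new in each of them? On one side, C8-C7 rises to a double bond, which gives the ketene `[CH2:8]=[C:7]=O`: C7 now bears two double bonds, one to its oxygen and one to C8. On the other side, C3-O1 rises to a double bond, which gives the aldehyde `[O:1]=[CH:3]C1CC1`: C3 now bears its hydrogen, the intact cyclopropyl group and the new double bond to O1, and it is a stereocentre no longer.

Counted from the reactant at its lowest located minimum: electronic energies, gas phase, geometries from B3LYP-D3(BJ)/def2-SVP throughout. +0.6 kcal/mol: by so much this step's barrier moves from M06-2X/def2-TZVP, 56.4 kcal/mol, to ωB97M-V/def2-TZVP, 57.0 kcal/mol. The class's own record, 164 steps computed alike: a median move of +0.7 kcal/mol, eight of ten from +0.1 kcal/mol to +1.6 kcal/mol: this step lies inside that span. In eight of ten or more of these steps the class's median, added to the barrier at M06-2X/def2-TZVP, gave the barrier at ωB97M-V/def2-TZVP to within 0.9 kcal/mol: on a next step of the class computed alike allow for that much. On this step itself 56.4 kcal/mol with the median added gives 57.1 kcal/mol, 0.1 kcal/mol from the 57.0 kcal/mol at ωB97M-V/def2-TZVP: within that allowance; with nothing added the two barriers lie 0.6 kcal/mol apart; this step is itself among the 164 steps counted.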